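Begin with the ring of reacting atoms: in `Brc1ccc(/[CH:2]=[CH:6]/[CH2:7][O:5][CH:3]=[CH2:8])cc1>>Brc1ccc([C@@H:2]([CH2:8][CH:3]=[O:5])[CH:6]=[CH2:7])cc1`, the saddle point holds six atoms, C2, C6, C7, O5, C3 and C8, in a ring with the shape of a chair.

What do you have on the left as drawn? You have an open chain with an aromatic ring at one end. C2 bears the para-bromophenyl ring and is double-bonded to C6. C6 is joined to the methylene carbon C7, and C7 carries O5. O5 in turn carries a vinyl group, in which C3 is double-bonded to the terminal carbon C8. So this is an allyl vinyl ether, and the step is a Claisen rearrangement.

Now walk along the chain: C2, C6, C7, O5, C3, C8. What do you find? There is a double bond at each end, and the single bond O5-C7 stands in the middle.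

What has to happen to reach the right-hand side? Compare the two structures bond by bond. C8-C2 forms, and O5-C7 breaks. C3-O5 rises to a double bond, which gives the aldehyde group. C7-C6 rises to a double bond, which gives a terminal vinyl group. C8-C3 drops to a single bond, and C6-C2 drops to a single bond. All six changes belong to the same step.

And what is C2 in the product as drawn? It carries four different groups: a hydrogen, the para-bromophenyl ring, the vinyl group of C6 and C7, and the methylene carbon C8, which is joined to the aldehyde carbon C3. So C2 is a stereocentre.

Each number in a solvent rests on single points at the gas-phase geometries, in electronic energy at B3LYP-D3(BJ)/def2-SVP, and is set against the gas phase; the barrier is counted from the minimum at the reactant end of the path; up to 0.5 kcal/mol counts as about the same.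

For this Claisen rearrangement the calculation finds a barrier of 26.1 kcal/mol in the gas phase.

With the conductor-like model, acetonitrile lowers the barrier by 0.9 kcal/mol; toluene lowers it by 0.5 kcal/mol: the second counts as about the same as in the gas phase.

With SMD, acetonitrile lowers the barrier by 0.4 kcal/mol; toluene lowers it by 0.2 kcal/mol: both count as about the same as in the gas phase.

The conductor-like model and SMD lie within 0.5 kcal/mol of each other in the barrier, for each solvent.

The bromine and the aromatic ring stand outside the chain of atoms whose bonds change.

The charges are IAO charges.

The labelled atoms are the chain atoms C2, C6, C7, O5, C3 and C8 as drawn: at them C8-C2 forms, O5-C7 breaks, C3-O5 rises to a double bond, C7-C6 rises to a double bond, C8-C3 drops to a single bond and C6-C2 drops to a single bond.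

At the transition state the labelled atoms bear 0.17 e more charge, signs aside, than at the reactant end of the path.

Of every 100 steps computed alike whose labelled atoms bear over 0.10 e more charge, signs aside, at the transition state, acetonitrile in the conductor-like model lowers the barrier in 64, leaves it about the same in 20 and raises it in 16: this step is one of the 64 with the lower barrier; in SMD acetonitrile leaves this step's barrier about the same.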